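How does this reaction run, `O=[C:4]=[C:3](F)F.c1cc([C:7]#[CH:8])co1>>O=[C:4]1[C:3](F)(F)[CH:8]=[C:7]1c1ccoc1`, and which of its new bonds comes first?

Start with the bonds. C3-C8 and C4-C7 have to form, and no bond breaks outright. C3-C4 drops to a single bond, and C7-C8, drawn triple, ends up double. The product is a four-membered ring. As drawn, from left to right, this step is a [2+2] cycloaddition of a ketene with an alkyne to a cyclobutenone. Partner A is `O=[C:4]=[C:3](F)F`, which bears C3 and C4, and partner B is `[CH:8]#[C:7]c1ccoc1`, which bears C7 and C8.

Now look at what sits on the reacting carbons. C3 bears two fluorine atoms, C4 bears the oxygen, C7 bears the five-membered oxygen ring, and C8 bears a hydrogen. Two questions are open from here. Do C3-C8 and C4-C7 form at the same pace? And which partner gives electrons to which?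

Go to the transition state. The optimised saddle point has a single imaginary frequency of 316i cm-1 and lengths of 2.69 Å for C3-C8 and 1.92 Å for C4-C7 at the transition state. To put progress on a scale, by bond order is meant the Wiberg bond order in the IAO basis, by charge the IAO charge, at B3LYP-D3(BJ)/def2-SVP. Which bond has come further? C4-C7 stands at 37% of its change in bond order at the transition state, while C3-C8 stands at 11% of its change in bond order. Along the path C3-C8 lags behind C4-C7. What moves in the imaginary mode? Of the stretching of the two forming bonds in the imaginary mode, C4-C7 makes up 96%.

Where does this point lie between the two ends? The two forming bonds have made 24% of their change in bond order on average at the transition state. The saddle point is early, and the path has a single stage.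

Next, the electrons. Which pair of frontier orbitals lies closer? The gap from the HOMO of partner B to the LUMO of partner A at B3LYP-D3(BJ)/def2-SVP, 3.6 eV, is smaller than the gap from the HOMO of partner A to the LUMO of partner B at B3LYP-D3(BJ)/def2-SVP, 6.1 eV. On partner B, the charge runs from -0.22 e on C8 at the reactant end of the path to -0.13 e on C8 at the transition state. On partner A, it runs from 0.33 e on C4 at the reactant end of the path to 0.26 e on C4 at the transition state.

For the energies, the setting, unless another is named: electronic energy, ωB97M-V/def2-TZVP//B3LYP-D3(BJ)/def2-SVP, the gas phase, with a barrier measured from the complex of the two partners. What does it cost to bend each partner into its shape at the saddle point? The electronic distortion energy of partner B at B3LYP-D3(BJ)/def2-SVP in the gas phase, 3.6 kcal/mol, is smaller than that of partner A, 16.7 kcal/mol. Set beside these costs is an electronic interaction energy of -15.6 kcal/mol between the two distorted partners at the transition state at B3LYP-D3(BJ)/def2-SVP in the gas phase.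

How high is the climb? The calculation gives a 12.5 kcal/mol barrier at ωB97M-V/def2-TZVP//B3LYP-D3(BJ)/def2-SVP in the gas phase, in electronic energy, above the complex of the two partners. And where does the step end? It closes with a -71.7 kcal/mol reaction energy at ωB97M-V/def2-TZVP//B3LYP-D3(BJ)/def2-SVP in the gas phase, in electronic energy, between the minima at the two ends of the path.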